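Here is the reaction, class, and start with the bonds that have to be made and broken: `C[C:7](=[CH2:2])[O:4][CH2:1]/[CH:8]=[CH:5]/c1cccc(C#N)c1>>C[C:7]([CH2:2][C@H:5](c1cccc(C#N)c1)[CH:8]=[CH2:1])=[O:4]`. You make C2-C5, and you break O4-C1. The step drawn here, read from left to right, is a Claisen-type [3,3]-sigmatropic rearrangement of an allyl vinyl or allyl aryl ether, sulfide or amine.

What else changes in the drawing? Walk along the chain. C2 is joined to C7, C7 to O4, O4 to C1, C1 to C8, and C8 to C5, so the new bond closes a ring of six atoms. C2-C7 drops to a single bond. C8-C5 drops to a single bond. C7-O4 rises to a double bond. C1-C8 rises to a double bond. C7 keeps its methyl group, and C5 keeps the aryl ring with its cyano group. In the calculation, the saddle point holds these six atoms in a ring with the chair shape.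

Now, what do we mean by the barrier of this step? How high is it? From which starting point is it counted? What becomes of the number at another level of theory, and what becomes of it in a continuum solvent?

You need a convention for the energies, and here we take this one: the level is ωB97M-V/def2-TZVP//B3LYP-D3(BJ)/def2-SVP in the gas phase and the energies are given in electronic energy, unless something else is named; a barrier is counted from the reactant at its lowest located minimum.

How high, then? The calculation gives a barrier in electronic energy above the reactant at its lowest located minimum at ωB97M-V/def2-TZVP//B3LYP-D3(BJ)/def2-SVP in the gas phase that comes to 32.7 kcal/mol.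

From where else can you count? The same saddle point also carries a barrier in electronic energy above the minimum at the reactant end of the path at ωB97M-V/def2-TZVP//B3LYP-D3(BJ)/def2-SVP in the gas phase that comes to 29.0 kcal/mol.

What about the level of theory? Keep the geometries and change the method: on the geometries optimised at B3LYP-D3(BJ)/def2-SVP, the saddle point's and those of the minima on both sides, the barrier in electronic energy above the reactant at its lowest located minimum in the gas phase comes to 26.8 kcal/mol at B3LYP-D3(BJ)/def2-SVP, 30.4 kcal/mol at B3LYP/6-31G(d), 25.1 kcal/mol at B3LYP-D3(BJ)/6-31G(d), 29.0 kcal/mol at PBE0-D3(BJ)/def2-TZVP and 32.7 kcal/mol at ωB97M-V/def2-TZVP.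

How does each one compare with the level of the geometries? Take them one at a time. Going from B3LYP-D3(BJ)/def2-SVP to B3LYP/6-31G(d)//B3LYP-D3(BJ)/def2-SVP, in electronic energy in the gas phase, raises the barrier, counted from the reactant at its lowest located minimum, by 3.6 kcal/mol. Next, going from B3LYP-D3(BJ)/def2-SVP to B3LYP-D3(BJ)/6-31G(d)//B3LYP-D3(BJ)/def2-SVP, in electronic energy in the gas phase, lowers the barrier, counted from the reactant at its lowest located minimum, by 1.7 kcal/mol. Then, going from B3LYP-D3(BJ)/def2-SVP to PBE0-D3(BJ)/def2-TZVP//B3LYP-D3(BJ)/def2-SVP, in electronic energy in the gas phase, raises the barrier, counted from the reactant at its lowest located minimum, by 2.2 kcal/mol.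

And the continuum solvents? Here are four cases, all in turn. Going from the gas phase to a conductor-like polarizable continuum model of acetonitrile at B3LYP-D3(BJ)/def2-SVP, in electronic energy, lowers the barrier, counted from the reactant at its lowest located minimum, by 1.7 kcal/mol. Next, going from the gas phase to the SMD (solvation model based on density) continuum model of acetonitrile at B3LYP-D3(BJ)/def2-SVP, in electronic energy, moves the barrier, counted from the reactant at its lowest located minimum, by 1.0 kcal/mol, which counts as about the same. Now the other solvent: going from the gas phase to a conductor-like polarizable continuum model of toluene at B3LYP-D3(BJ)/def2-SVP, in electronic energy, moves the barrier, counted from the reactant at its lowest located minimum, by 0.9 kcal/mol, which counts as about the same. Finally, going from the gas phase to the SMD (solvation model based on density) continuum model of toluene at B3LYP-D3(BJ)/def2-SVP, in electronic energy, moves the barrier, counted from the reactant at its lowest located minimum, by 0.2 kcal/mol, which counts as about the same.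

Where does the step lead? The step has a reaction energy in electronic energy between the minima at the two ends of the path at B3LYP-D3(BJ)/def2-SVP in the gas phase that comes to -16.2 kcal/mol. It also has a reaction energy in electronic energy between the minima at the two ends of the path at ωB97M-V/def2-TZVP//B3LYP-D3(BJ)/def2-SVP in the gas phase that comes to -18.9 kcal/mol.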